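Two bonds have to be made in `Cl[C:4]#[N+:3][O-:2].CC(C)(C)[C:6](c1ncco1)=[S:5]>>CC(C)(C)[C@:6]1(c2ncco2)[O:2][N:3]=[C:4](Cl)[S:5]1`, C4-S5 and O2-C6. None has to be broken outright: every atom of the two molecules on the left stands in the one molecule on the right. Three further bonds enter the account. C4-N3 drops from a triple bond to a double bond. S5-C6 drops to a single bond. O2-N3 is drawn as a single bond on both sides of the arrow. The step drawn here, read from left to right, is a 1,3-dipolar cycloaddition of a nitrile oxide to a thiocarbonyl group.

The first molecule is a short chain of four atoms: a chlorine atom, then C4, N3 and O2. C4 is triple-bonded to N3, and N3 is bonded to O2. The drawing places a formal plus charge on N3 and a formal minus charge on O2. C4 and O2, the two atoms that take up new bonds, stand on either side of N3. Chlorine is the one substituent at C4, and O2 carries nothing beyond N3.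

In the second molecule, C6 is double-bonded to S5, and S5 carries nothing else. C6 bears two groups: a tert-butyl group, through its quaternary carbon, and an oxazole ring, through the ring carbon bonded to both the ring oxygen and the ring nitrogen. That ring holds one oxygen, one nitrogen and three carbons. C6 has no hydrogen on it.

The pairing as drawn joins C4 to S5 and O2 to C6. In the product, the atoms C6, O2, N3, C4 and S5 are linked in that order, and S5 closes back onto C6. The formal charges of the first molecule are gone. Chlorine stays on C4, which now has S5, N3 and chlorine as its neighbours. C6 keeps the tert-butyl group and the oxazole ring and now also has O2 and S5 as neighbours. These are four different neighbours, and the product is drawn with one definite configuration at C6. No bond of the oxazole ring or of the tert-butyl group stands among those that change. At the saddle point, the reacting atoms form a ring of five atoms.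

Counted from the complex of the two partners, the energies are electronic, at B3LYP-D3(BJ)/def2-SVP in the gas phase; how far a bond has come is measured by the share made of its change in Wiberg bond order from end to end of the path. The barrier comes to 4.5 kcal/mol, the reaction energy to -37.4 kcal/mol. The saddle point in numbers: C4-S5 2.45 Å (bond order 0.25) and O2-C6 2.65 Å (bond order 0.12). The 64 steps of its class, computed alike, have a median of 23% for how far the two forming bonds have come at the saddle point, and eight of ten lie between 18% and 24%; here it is 18% on the mean: this step lies at the lower edge of that span, within a point of its end. Cut in two at their median reaction energy, -35.4 kcal/mol, these steps part so: the more downhill half has its saddle points at a median of 20%, the other half at 24%: in this class the bonds have come less far at the saddle points of the more downhill steps; this step is of the more downhill half. Its class beside two others computed alike, in the order of their median reaction energies; each gives that median and the median of how far the bonds have come at the saddle points: this step's own class, 64 steps: -35.4 kcal/mol, 23%; 57 steps of the kind a 1,3-dipolar cycloaddition of a nitrone to a nitrile: -16.6 kcal/mol, 40%; 198 steps of the kind a retro-Diels-Alder loss of an alkyne from a 7-oxanorbornadiene to a furan: +11.1 kcal/mol, 60%. Eight of ten or more of the steps of this step's class keep within 5 points of its median; allow for as much on a next step of the class; less far the more downhill that next step is. For steps of this kind the more reliable ωB97M-V/def2-TZVP puts the reaction energy about 10 kcal/mol lower than B3LYP-D3(BJ)/def2-SVP does, which would make it about -47 kcal/mol for this step. At ωB97M-V/def2-TZVP the median reaction energy for this step's class would be about -45 kcal/mol in place of -35.4 kcal/mol.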